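How high is the barrier of this step, and how much does that number depend on the level of theory?

Begin with the ring of atoms in which the bonds change, and for that, look at the reaction as drawn: `CC(=O)O/[CH:8]=[CH:6]\[CH:5]=[CH2:9].FC[CH:3]=[O:4]>>CC(=O)O[C@@H:8]1[CH:6]=[CH:5][CH2:9][C@@H:3](CF)[O:4]1`. At the saddle point, the reacting atoms C8, C6, C5, C9, C3 and O4 form a ring of six atoms, and the transition state is endo. As drawn, from left to right, this step is a hetero-Diels-Alder reaction of a diene with a heterodienophile.

Now walk around that ring. In the diene, C8 carries the oxygen of the ester group and C9 is the methylene end. In the partner, C3 and O4 are the carbon and the oxygen of the aldehyde group, and C3 carries the fluoromethyl group. Two bonds form, C9-C3 and C8-O4. C5-C6 rises to a double bond. C9-C5 and C6-C8 each drop to a single bond, and C3-O4 drops to a single bond as well.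

Next, where do the structures come from? The saddle point and the minima on both sides were optimised at B3LYP-D3(BJ)/def2-SVP, and every other level here is a single point on those structures. That leaves three questions. How high is the barrier at the geometry's own level? What do the other levels give? How far does each of them lie from the geometry's own level?

One convention comes before any energy: what follows is electronic energy at B3LYP-D3(BJ)/def2-SVP in the gas phase, with each barrier counted from the separated molecules, wherever nothing else is named. The calculation gives the step a barrier that comes to 16.7 kcal/mol in electronic energy above the separated molecules at B3LYP-D3(BJ)/def2-SVP in the gas phase. The first single point yields a barrier that comes to 22.0 kcal/mol in electronic energy above the separated molecules at B3LYP-D3(BJ)/def2-TZVP//B3LYP-D3(BJ)/def2-SVP in the gas phase. The second brings a barrier that comes to 22.9 kcal/mol in electronic energy above the separated molecules at M06-2X/def2-TZVP//B3LYP-D3(BJ)/def2-SVP in the gas phase. The third arrives at a barrier that comes to 19.1 kcal/mol in electronic energy above the separated molecules at PBE0-D3(BJ)/def2-TZVP//B3LYP-D3(BJ)/def2-SVP in the gas phase.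

What about the overall energy of the step, from the two reactants to the ring product? On the geometry's own level, the calculation has a reaction energy that comes to -33.5 kcal/mol in electronic energy between the separate, relaxed molecules of the two sides at B3LYP-D3(BJ)/def2-SVP in the gas phase. The first single point yields a reaction energy that comes to -26.3 kcal/mol in electronic energy between the separate, relaxed molecules of the two sides at B3LYP-D3(BJ)/def2-TZVP//B3LYP-D3(BJ)/def2-SVP in the gas phase. The second brings a reaction energy that comes to -35.0 kcal/mol in electronic energy between the separate, relaxed molecules of the two sides at M06-2X/def2-TZVP//B3LYP-D3(BJ)/def2-SVP in the gas phase. The third arrives at a reaction energy that comes to -36.1 kcal/mol in electronic energy between the separate, relaxed molecules of the two sides at PBE0-D3(BJ)/def2-TZVP//B3LYP-D3(BJ)/def2-SVP in the gas phase.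

Now return to the barrier and take your last question, the shift of each level, in the same order as before. For the first single point, set against B3LYP-D3(BJ)/def2-SVP, B3LYP-D3(BJ)/def2-TZVP//B3LYP-D3(BJ)/def2-SVP raises the barrier, counted from the separated molecules, by 5.3 kcal/mol; both barriers are in electronic energy in the gas phase. For the second, set against B3LYP-D3(BJ)/def2-SVP, M06-2X/def2-TZVP//B3LYP-D3(BJ)/def2-SVP raises the barrier, counted from the separated molecules, by 6.2 kcal/mol; both barriers are in electronic energy in the gas phase. For the third, set against B3LYP-D3(BJ)/def2-SVP, PBE0-D3(BJ)/def2-TZVP//B3LYP-D3(BJ)/def2-SVP raises the barrier, counted from the separated molecules, by 2.4 kcal/mol; both barriers are in electronic energy in the gas phase.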